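`Fc1ccccc1[C:7]#[N+:8][S-:2].c1csc([CH:3]=[CH2:4])n1`

Notes for later, this step only. C7 of `Fc1ccccc1[C:7]#[N+:8][S-:2]` carries the aryl ring, with a fluorine on the ring carbon next to the point of attachment. C7 is triple-bonded to N8, which bears the formal plus charge, and N8 is bonded to S2, which bears the formal minus charge and has no other neighbour. So the reacting chain of this partner runs C7, N8, S2, with the charges on N8 and S2.

The other partner, `c1csc([CH:3]=[CH2:4])n1`, is a vinyl group on a thiazole ring. C3 is the alkene carbon that carries the ring, attached at the ring carbon between the ring sulfur and the ring nitrogen, and it has one hydrogen. C4 is the methylene end, with two hydrogens and nothing else.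

As drawn, the product is `Fc1ccccc1[C:7]1=[N:8][S:2][CH2:4][C@H:3]1c1nccs1`. Reading the connections off it: C7 is bonded to C3, S2 is bonded to C4, and N8 stands between C7 and S2. The aryl ring stays on C7 and the thiazole ring stays on C3. The new ring of the drawn product has five members, with one nitrogen and one sulfur in it. Neither N8 nor S2 carries a formal charge in it. Two bonds form, C7-C3 and S2-C4. C3-C4 drops to a single bond. C7-N8 is drawn triple on the left and double on the right.

As drawn, from left to right, this step is a 1,3-dipolar cycloaddition of a nitrile sulfide to an alkene.

What stands open is the place of the transition state on the path and the height of the climb. For the numbers here, the level is B3LYP-D3(BJ)/def2-SVP in the gas phase and the energies are given in electronic energy, unless something else is named; a barrier is counted from the complex of the two partners. By bond order is meant the Wiberg bond order in the IAO basis, by charge the IAO charge.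

The pairs to watch are C7 with C3 and S2 with C4. 24% into the stretch of the path in which the bonds change, the electronic energy at B3LYP-D3(BJ)/def2-SVP in the gas phase stands at 9.2 kcal/mol above the complex of the two partners; C7-C3 is 2.51 Å long (bond order 0.10), S2-C4 is 2.70 Å long (0.18).

Where on the path does the transition state lie? The transition state comes at 42% of the stretch of the path in which the bonds change. And how far have the bond changes come there? Judged by how far the bond changes have come at the transition state, 32% on average (under 40% early, over 60% late), the transition state is early; the per cent of the stretch says where it lies on the way, which is another measure. How high does it stand? The climb comes out as a barrier of 11.9 kcal/mol in electronic energy above the complex of the two partners at B3LYP-D3(BJ)/def2-SVP in the gas phase. Beside that stands a barrier of 13.0 kcal/mol in electronic energy above the complex of the two partners at ωB97M-V/def2-TZVP//B3LYP-D3(BJ)/def2-SVP in the gas phase. The path has a single stage.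

Back to C7-C3 and S2-C4. 97% into the stretch of the path in which the bonds change, the electronic energy at B3LYP-D3(BJ)/def2-SVP in the gas phase stands at 21.2 kcal/mol below the complex of the two partners; C7-C3 is 1.60 Å long (bond order 0.91), S2-C4 is 2.01 Å long (0.92).

At 97% of that stretch the path is not yet at its end: the energy there lies 9.2 kcal/mol above the minimum at the product end of the path. The path has a -30.4 kcal/mol reaction energy in electronic energy between the minima at the two ends of the path at B3LYP-D3(BJ)/def2-SVP in the gas phase. For steps of this kind the more reliable ωB97M-V/def2-TZVP puts the reaction energy about 10 kcal/mol lower than B3LYP-D3(BJ)/def2-SVP does, which would make it about -40 kcal/mol for this step.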